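We begin at the board with the frontier orbitals, and with names for the two molecules: partner A is `COC(=O)[C:5](C#N)=[N+:3]=[N-:9]`, which bears N3, C5 and N9, and partner B is `CCS(=O)(=O)[C:4]#[N:8]`, which bears C4 and N8. The calculation places the HOMO of partner A at -7.4 eV at B3LYP-D3(BJ)/def2-SVP and the LUMO of partner A at -2.9 eV at B3LYP-D3(BJ)/def2-SVP. Partner B has the HOMO of partner B at -9.1 eV at B3LYP-D3(BJ)/def2-SVP and the LUMO of partner B at -1.2 eV at B3LYP-D3(BJ)/def2-SVP. There are two ways to pair a HOMO with a LUMO here, so which gap do we look at? The gap from the HOMO of partner A to the LUMO of partner B at B3LYP-D3(BJ)/def2-SVP, 6.2 eV, and the gap from the HOMO of partner B to the LUMO of partner A at B3LYP-D3(BJ)/def2-SVP, 6.2 eV, are about the same.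

Now let us write out the whole change, as drawn: `COC(=O)[C:5](C#N)=[N+:3]=[N-:9].CCS(=O)(=O)[C:4]#[N:8]>>CCS(=O)(=O)[C:4]1=[N:8][N:9]=[N:3][C@@:5]1(C#N)C(=O)OC`. As drawn, from left to right, this step is a 1,3-dipolar cycloaddition of a diazo compound to a nitrile.

We read the structures atom by atom. In partner A, C5 carries the ester group and the cyano group and is bonded to N3, with the formal positive charge on N3 and the formal negative charge on N9. In partner B, C4 carries the ethylsulfonyl group and is triply bonded to N8. Two bonds form, C5-C4 and N9-N8, so a ring of five atoms closes. C5-N3 drops to a single bond, and C4-N8 drops to a double bond. In the drawn product, C5 holds the ester group, the cyano group, N3 and C4.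

That leaves several open questions. Is there an intermediate on the way? Which of the two new bonds has come further at the saddle point? Which partner gives electrons, what does the bending cost, and how high is the climb?

On the path itself: the path runs in one stage. By bond order is meant the Wiberg bond order in the IAO basis, by charge the IAO charge, at B3LYP-D3(BJ)/def2-SVP. The saddle point shows lengths of 1.94 Å for C5-C4 and 2.24 Å for N9-N8 at the transition state. For comparison, the product has C5-C4 at 1.51 Å at the product end of the path and N9-N8 at 1.48 Å.

So which new bond has come further? The bond order of C5-C4 at the transition state, 0.47, is larger than that of N9-N8, 0.29. C5-C4 has made 50% of its change in bond order at the transition state, and N9-N8 has made 29% of its change in bond order. Along the path N9-N8 lags behind C5-C4. And where between the two ends do we stand? The transition state is early, and on average the two forming bonds stand at 40% of their change in bond order at the transition state.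

Next we follow the electrons. Partner A has given up 0.20 e of charge at the transition state, and partner B has taken up 0.20 e of charge at the transition state.

Before we turn to energies, we fix the convention: unless something else is named, an energy here is an enthalpy at ωB97M-V/def2-TZVP on geometries from B3LYP-D3(BJ)/def2-SVP in the gas phase, and a barrier is counted from the separated molecules. What does it cost to bring each partner into shape? The electronic distortion energy of partner B at B3LYP-D3(BJ)/def2-SVP in the gas phase, 9.8 kcal/mol, is smaller than that of partner A, 26.8 kcal/mol. Once the attraction between the partners is counted in, the 26.8 kcal/mol of electronic energy to distort partner A, the 9.8 kcal/mol of electronic energy to distort partner B and the electronic interaction energy of -25.0 kcal/mol between them add up to the barrier of 11.6 kcal/mol in electronic energy above the separated molecules at B3LYP-D3(BJ)/def2-SVP in the gas phase.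

How high is the climb in enthalpy? The calculation gives a barrier in enthalpy above the separated molecules at ωB97M-V/def2-TZVP//B3LYP-D3(BJ)/def2-SVP in the gas phase that comes to 20.3 kcal/mol. And where does the step end? At the far side we arrive at a reaction energy of -2.8 kcal/mol in enthalpy between the separate, relaxed molecules of the two sides at ωB97M-V/def2-TZVP//B3LYP-D3(BJ)/def2-SVP in the gas phase.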